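`CC(C(N)=O)[N:4]1[O:1][CH:5]1C`

One bond has to break, C5-O1, and none has to form. In the reactant `CC(C(N)=O)[N:4]1[O:1][CH:5]1C` the atoms N4, O1 and C5 make up a small ring of nitrogen, oxygen and carbon; C5 carries a methyl group and a hydrogen, and N4 carries the carbon that holds a methyl group and the primary amide. When C5-O1 breaks, the ring opens. O1 stays attached to N4 alone and is drawn with a negative formal charge, N4 is drawn with a positive one, and C5-N4 rises to a double bond. The product is `C[C@@H](C(N)=O)/[N+:4]([O-:1])=[CH:5]\C`. The side chain on N4 takes no part in the bond changes. At the saddle point the reacting atoms form a ring of three atoms, namely N4, O1 and C5.

Two questions are open. How high is the barrier for opening this ring? How far does the number move when the same stationary points are evaluated at other levels? The saddle point and the minima on both sides were optimised at B3LYP-D3(BJ)/def2-SVP, and every other level enters as a single point on those structures. A convention is needed before any energy is quoted: what follows is electronic energy at B3LYP-D3(BJ)/def2-SVP in the gas phase wherever nothing else is named, with each barrier counted from the minimum at the reactant end of the path.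

For the ring opening the calculation finds a barrier of 29.3 kcal/mol in electronic energy above the minimum at the reactant end of the path at B3LYP-D3(BJ)/def2-SVP in the gas phase. The energy balance of the step is a reaction energy in electronic energy between the minima at the two ends of the path at B3LYP-D3(BJ)/def2-SVP in the gas phase that comes to -18.4 kcal/mol.

The closest relative of this level comes next. Its single points yield a barrier of 30.1 kcal/mol in electronic energy above the minimum at the reactant end of the path at B3LYP/def2-SVP//B3LYP-D3(BJ)/def2-SVP in the gas phase. Beside it stands a reaction energy in electronic energy between the minima at the two ends of the path at B3LYP/def2-SVP//B3LYP-D3(BJ)/def2-SVP in the gas phase that comes to -18.5 kcal/mol. As for the correction that separates the two levels, at B3LYP-D3(BJ)/def2-SVP, in electronic energy, the D3(BJ) dispersion term moves the barrier, counted from the minimum at the reactant end of the path, by 0.8 kcal/mol, which counts as about the same.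

What does the second level with another name and another basis set give? The computed result is a barrier of 36.0 kcal/mol in electronic energy above the minimum at the reactant end of the path at M06-2X/def2-TZVP//B3LYP-D3(BJ)/def2-SVP in the gas phase. Set against the geometry's own level, in electronic energy in the gas phase, the change from B3LYP-D3(BJ)/def2-SVP to M06-2X/def2-TZVP//B3LYP-D3(BJ)/def2-SVP raises the barrier, counted from the minimum at the reactant end of the path, by 6.8 kcal/mol. The two minima are linked there by a reaction energy in electronic energy between the minima at the two ends of the path at M06-2X/def2-TZVP//B3LYP-D3(BJ)/def2-SVP in the gas phase that comes to -11.4 kcal/mol.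

One level remains. For the same opening of the ring it has a barrier of 32.8 kcal/mol in electronic energy above the minimum at the reactant end of the path at ωB97M-V/def2-TZVP//B3LYP-D3(BJ)/def2-SVP in the gas phase. The accompanying balance is a reaction energy in electronic energy between the minima at the two ends of the path at ωB97M-V/def2-TZVP//B3LYP-D3(BJ)/def2-SVP in the gas phase that comes to -12.1 kcal/mol. Against the geometry's own level, in electronic energy in the gas phase, the change from B3LYP-D3(BJ)/def2-SVP to ωB97M-V/def2-TZVP//B3LYP-D3(BJ)/def2-SVP raises the barrier, counted from the minimum at the reactant end of the path, by 3.5 kcal/mol.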